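`[H]/N=[C:6]1\[C:1](=O)N[CH:7]=[C:2]1C`

Four carbons make up the ring in which the bonds change: C1, C6, C2 and C7. In the starting material `[H]/N=[C:6]1\[C:1](=O)N[CH:7]=[C:2]1C` they all belong to a five-membered lactam ring. C1 is the carbonyl carbon, C6 carries the exocyclic imine nitrogen, C2 carries the methyl group, and C7 is the ring carbon with one hydrogen, next to the ring nitrogen. That nitrogen links C7 and C1 and completes the ring.

The product is `C[C:2]([CH:7]1N[C:1]1=O)=[C:6]=N`. Here C1 is attached to C7. With the nitrogen still bridging these two carbons, the result is a three-membered lactam ring. C6 is now outside any ring, at the centre of a cumulated unit that runs from C2 through C6 to the imine nitrogen.

Reading the two drawings side by side gives the bookkeeping. C1-C7 forms. C1-C6 breaks. C6-C2 rises to a double bond, and C2-C7 drops to a single bond. In plain terms the carbonyl carbon moves from one end of the three-carbon chain C6, C2, C7 to the other end, and the five-membered ring contracts to a three-membered one.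

Several things are open. Where do C1 and its two partners stand at the start of the bond changes, and where at the end? Where on the way does the transition state lie? How far has each of the two bonds to C1 come at that point? And how high is the barrier?

Two conventions come in now. For all bond orders that follow, the charges are IAO charges and the bond orders are of Wiberg's kind, in the IAO basis. For the energies, energies are given in electronic energy at B3LYP-D3(BJ)/def2-SVP in the gas phase, unless something else is named, and a barrier is counted from the minimum at the reactant end of the path.

The place to start is the carbonyl carbon, with its old partner C6 on one side and its new partner C7 across the ring. The computed path shows that at 1% of the stretch of the path in which the bonds change the electronic energy at B3LYP-D3(BJ)/def2-SVP in the gas phase is 18.0 kcal/mol above the minimum at the reactant end of the path, with C1-C7 at 2.27 Å (bond order 0.01), C1-C6 at 1.72 Å (0.82).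

The next thing to look at is the top of the path. According to the calculation, the transition state lies at 59% of the stretch of the path in which the bonds change. Which of the two bonds to C1 has changed further there? At the transition state, C1-C7 is less advanced than C1-C6. Each of the two has its own marker along the way: C1-C6 reaches half of its change at 40% of the stretch of the path in which the bonds change, and C1-C7 reaches half of its change at 62% of that stretch. As for the position of the saddle point, judged by how far the bond changes have come, the transition state is late. On the shape of the profile, the path runs in one stage.

Now the height. The climb comes out as a 94.6 kcal/mol barrier in electronic energy above the minimum at the reactant end of the path at B3LYP-D3(BJ)/def2-SVP in the gas phase. Single-point energies on the same geometries give a 97.8 kcal/mol barrier in electronic energy above the minimum at the reactant end of the path at ωB97M-V/def2-TZVP//B3LYP-D3(BJ)/def2-SVP in the gas phase.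

What remains is the product end, where the thing to watch is the three-membered ring made of C1, C7 and the nitrogen. There, at 99% of the stretch of the path in which the bonds change the electronic energy at B3LYP-D3(BJ)/def2-SVP in the gas phase is 69.0 kcal/mol above the minimum at the reactant end of the path, with C1-C7 at 1.59 Å (bond order 0.83), C1-C6 at 2.69 Å (0.01).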